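Notes for later. Bonds to account for in `O=[C:2]1[CH:6]=[C:5](Oc2ccccc2)[CH2:1]1>>O=[C:2]=[CH:6][C:5](Oc1ccccc1)=[CH2:1]`: C2-C1 breaks. No bond forms between atoms that start apart. As drawn, C2-C6 rises to a double bond, C5-C1 rises to a double bond and C6-C5 drops to a single bond. As drawn, from left to right, this step is an electrocyclic ring opening of a cyclobutenone to a vinylketene.

Now the atoms one at a time. The reactant `O=[C:2]1[CH:6]=[C:5](Oc2ccccc2)[CH2:1]1` holds a ring of four carbon atoms, and a phenyl ring is bound to an ether oxygen. Inside that ring, C2 is the carbonyl carbon, bonded to C6 and to C1. C5 carries the phenoxy group and is bonded to C6 through the drawn double bond and to C1 through a single bond. C1 is the methylene carbon, and C6 carries one hydrogen. C2 and C1 are the atoms that part, so the ring opens at the bond between the carbonyl carbon and the methylene carbon. The product `[CH2:1]=[C:5]([CH:6]=[C:2]=O)Oc1ccccc1` is an open chain: C2 is the ketene carbon, double-bonded to the oxygen and to C6, and C5, still holding the phenoxy group, carries C1 as a terminal methylene. Read along the product, the atoms run C1, C5, C6, C2 and then the carbonyl oxygen. The phenoxy group is drawn alike on both sides.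

Along the path the bonds change in one stage. The open questions are about position and height along the path, and they come up in turn.

Now the path. For the energies, barriers are counted from the minimum at the reactant end of the path; unless something else is named they are given in electronic energy, in the gas phase, at B3LYP-D3(BJ)/def2-SVP. Bond orders are Wiberg bond orders in the IAO basis. The bond to watch is C2-C1. 5% of the way along the stretch of the path in which the bonds change the electronic energy at B3LYP-D3(BJ)/def2-SVP in the gas phase lies 7.7 kcal/mol above the minimum at the reactant end of the path; C2-C1 measures 1.69 Å (bond order 0.84).

Where does the transition state lie? The transition state lies at 56% of the stretch of the path in which the bonds change. How far has the bond change come by then? Judged by how far the bond change has come at the transition state, 58% (under 40% early, over 60% late), the transition state is central; the per cent of the stretch says where it lies on the way, which is another measure. At which point of the stretch is C2-C1 half changed? C2-C1 is half changed at 50% of the stretch of the path in which the bonds change.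

How high is the barrier? The calculation finds a barrier above the minimum at the reactant end of the path, in electronic energy at B3LYP-D3(BJ)/def2-SVP in the gas phase that comes to 23.2 kcal/mol. Computed beside it is a barrier above the minimum at the reactant end of the path, in electronic energy at ωB97M-V/def2-TZVP//B3LYP-D3(BJ)/def2-SVP in the gas phase that comes to 26.1 kcal/mol.

Look at C2-C1 again at the transition state: 56% of the way along the stretch of the path in which the bonds change the electronic energy at B3LYP-D3(BJ)/def2-SVP in the gas phase lies 23.2 kcal/mol above the minimum at the reactant end of the path; C2-C1 measures 2.14 Å (bond order 0.41).

At 56% of that stretch the path is not yet at its end: the energy there lies 21.7 kcal/mol above the minimum at the product end of the path. The optimised structures give a reaction energy between the minima at the two ends of the path, in electronic energy at B3LYP-D3(BJ)/def2-SVP in the gas phase that comes to 1.5 kcal/mol.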